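Which bonds does this step change, and what barrier stands in its way: `C=C(N)[CH:1]=[CH2:2].C[CH2:8][CH3:3]>>C[CH:8]=[CH2:3].C=C(N)[CH2:1][CH3:2]`?

H8-C1 and H3-C2 have to form, and C8-H8 and C3-H3 have to break. Two carbon-hydrogen bonds form, two carbon-hydrogen bonds break, a carbon-carbon single bond becomes a double bond and a carbon-carbon double bond becomes a single bond: this step and the other members of its class, steps that start from two molecules, taken from a public data set and computed anew, share this pattern of bonds. In the steps of one class the same bonds change and the same ones share an atom; the members have at most 10 non-hydrogen atoms.

Let us read the two molecules. The one on the left is an aminobutadiene: a chain of four carbons with two double bonds and an amino group on an inner carbon. C1 is the other inner carbon, bearing one hydrogen and joined by a double bond to C2, a methylene end. The second molecule is propane. C8 is its central carbon, bearing a methyl group, H8 and one further hydrogen, and C3 is a terminal carbon, bearing H3 and two further hydrogens. At the saddle point the reacting atoms form a ring of six atoms: C1, C2, H3, C3, C8 and H8. In the products, C8-C3 rises to a double bond, which gives propene, with C8 bearing the methyl group and one hydrogen and C3 as a methylene end. C1-C2 drops to a single bond, which gives an aminobutene, with C1 as a methylene carbon that holds the former H8 and C2 as a methyl carbon that holds the former H3.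

Measured from the separated molecules, the two barriers share one level, B3LYP-D3(BJ)/def2-SVP in the gas phase, which also gave geometries and harmonic frequencies; in this class two molecules meet at the saddle point. A barrier with zero-point energy is the electronic barrier plus the change in the energy that vibrations retain at absolute zero. This step's barrier: 43.4 kcal/mol in electronic energy, 40.1 kcal/mol with zero-point energy; the correction is -3.3 kcal/mol. Counted over 74 of the class's steps, the correction has a median of -3.3 kcal/mol; the middle four fifths reach from -4.0 kcal/mol to -2.7 kcal/mol; the step told here lies inside that range. Taking 3.3 kcal/mol off the electronic barrier of each of these steps gave the one with zero-point energy to within 0.7 kcal/mol in at least four cases in five: the margin to keep. Here: 40.1 kcal/mol with the median correction, 40.1 kcal/mol by the calculation: 0.0 kcal/mol apart, inside the margin. With the geometries unchanged, a better level, ωB97M-V/def2-TZVP, gives this step an electronic barrier of 51.8 kcal/mol.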